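`CO[C:4]([CH:2]=[CH2:8])=[CH2:5].C[C:7](c1ccccc1)=[S:1]>>CO[C:4]1=[CH:2][CH2:8][S:1][C@:7](C)(c2ccccc2)[CH2:5]1`

`N#C[C:4]([CH:2]=[CH2:8])=[CH2:5].C[C:7](c1ccccc1)=[S:1]>>C[C@:7]1(c2ccccc2)[CH2:5][C:4](C#N)=[CH:2][CH2:8][S:1]1`

The two reactions drawn here belong to one class: read from left to right, each is a hetero-Diels-Alder reaction of a diene with a thiocarbonyl compound.

One change separates the two reactions: the group on C4, a methoxy group in the methoxy member and a cyano group in the cyano member. Everything else is shared. The diene is a chain of four carbons, C5, C4, C2 and C8, with C5 doubly bonded to C4 and C2 doubly bonded to C8. Both ends, C5 and C8, are methylene carbons, and C2 carries one hydrogen. The partner in both members is one thioketone: C7 doubly bonded to S1, with a methyl and a phenyl on C7.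

Bond changes, once for both members. No bond breaks. Two bonds form: a new bond C5-C7 and a new bond C8-S1. C7-S1 drops to a single bond, C5-C4 drops to a single bond, C2-C8 drops to a single bond, and C4-C2 rises to a double bond.

Where the group sits, for later: C4 is an inner carbon of the diene and forms no new bond of its own. It is directly next to C5, the carbon that bonds to C7, and two bonds away from C8, the carbon that bonds to S1.

Products: each is a dihydrothiopyran, a ring of six atoms running S1, C7, C5, C4, C2, C8. The one ring double bond is C4-C2, with the group on C4. C7 is a stereocentre bearing the methyl and the phenyl, and C5 and C8 are ring methylene carbons. The two products are drawn with opposite handedness at C7, but the hand is arbitrary: each reaction gives both enantiomers.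

The geometries come from the gas phase for both media; all barriers here are electronic energies from one level, B3LYP-D3(BJ)/def2-SVP; a gap is called only where it is larger than 1.0 kcal/mol; the two barriers have the same kind of zero: the separated molecules.

The methoxy member comes to a barrier of 4.5 kcal/mol in the gas phase, the cyano member to one of 6.2 kcal/mol; between the two lies a gap of 1.7 kcal/mol, the methoxy member being the lower.

The barriers in a conductor-like polarizable continuum model of toluene are 4.7 kcal/mol for the methoxy member and 6.3 kcal/mol for the cyano member; between the two lies a gap of 1.6 kcal/mol, the methoxy member being the lower.

Between the gas phase and the conductor-like model of toluene the two barriers move by +0.2 kcal/mol (the methoxy member) and +0.1 kcal/mol (the cyano member); the gap, the cyano member's barrier less the methoxy member's, goes from +1.7 kcal/mol to +1.6 kcal/mol: a move of 0.1 kcal/mol.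

Over 80 counted pairs, made of 107 reactions of this class, the same change of medium moves a barrier by 0.4 kcal/mol in the median and a pair's gap by 0.2 kcal/mol, sizes without sign; eight of ten gaps move by 0.4 kcal/mol or less; of the 57 pairs with a called gap in the gas phase the order is the same in the conductor-like model of toluene for 57, the other way round for none and too close to call for none; this pair is among those counted.

Should a further pair of this class come up, the gap in the gas phase carries over to the conductor-like model of toluene as it is, within 0.4 kcal/mol in eight cases of ten; against a gap's 0.2 kcal/mol, a barrier's own median move is 0.4 kcal/mol: twice as much or more; what is counted is what the change of medium does to a pair's gap, not the error of the continuum model.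

Worked on this pair: a move of 0.1 kcal/mol, within the allowance of 0.4 kcal/mol; the order of the two holds, with the methoxy member the lower in the gas phase as in the conductor-like model of toluene.

How often such an estimate holds was counted on some computed cases of the class; for further cases it may hold less often.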